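Read from the structures, the step is `N[C:6](O)=[O:8].C#[C:4][C:7](=O)O>>C#[C:4][C:6](N)(O)[O:8][C:7](=O)O`. On the left, C6 carries an amino group, a hydroxyl group and O8 as a doubly bonded oxygen. In the other molecule, C4 is the inner carbon of a terminal alkyne, and C4 bears C7, the carbon of a carboxyl group. On the right, C6 carries the amino group, the hydroxyl group, the ethynyl group through C4, and O8, while O8 is joined to C7, which keeps its carbonyl oxygen and its hydroxyl group. Comparing the two sides, C6-C4 forms, O8-C7 forms, C7-C4 breaks, and C6-O8 drops to a single bond. At the saddle point the reacting atoms form a ring of four atoms. That saddle point and the minima on both sides were optimised at B3LYP-D3(BJ)/def2-SVP, and each further level here is a single point on those geometries. How high is the barrier for this exchange, and how far does the number differ from level to level? The discussion concerns these levels and this one saddle point alone.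

The level is B3LYP-D3(BJ)/def2-SVP in the gas phase and the energies are given in electronic energy, unless something else is named; a barrier is counted from the separated molecules. The calculation arrives at a barrier in electronic energy above the separated molecules at B3LYP-D3(BJ)/def2-SVP in the gas phase that comes to 68.0 kcal/mol. What remains of that number once the dispersion term is left out, with the basis set unchanged? That single point yields a barrier in electronic energy above the separated molecules at B3LYP/def2-SVP//B3LYP-D3(BJ)/def2-SVP in the gas phase that comes to 74.0 kcal/mol. At B3LYP-D3(BJ)/def2-SVP, in electronic energy, the D3(BJ) dispersion term lowers the barrier, counted from the separated molecules, by 6.0 kcal/mol. One further single point remains, with another functional and another basis set. What barrier stands there? The result is a barrier in electronic energy above the separated molecules at ωB97M-V/def2-TZVP//B3LYP-D3(BJ)/def2-SVP in the gas phase that comes to 70.2 kcal/mol. In electronic energy in the gas phase, the change from B3LYP-D3(BJ)/def2-SVP to ωB97M-V/def2-TZVP//B3LYP-D3(BJ)/def2-SVP raises the barrier, counted from the separated molecules, by 2.1 kcal/mol.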